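Let us put the step on the board: `CC(C)C[N:1](C)C.C#C[CH2:9][Br:3]>>C#C[CH2:9][N+:1](C)(C)CC(C)C.[Br-:3]`. The forecaster thought of N1 swinging in on C9 from the side opposite Br3. As drawn, from left to right, this step is a Menshutkin reaction (an amine with an alkyl halide). Partner A is `CC(C)C[N:1](C)C`, which bears N1, and partner B is `C#C[CH2:9][Br:3]`, which bears Br3 and C9.

We read the drawing together. N1 carries two methyl groups and an isobutyl group, and C9 is a methylene carbon joined to the alkyne and to Br3. On the right N1 bears four carbon groups and a formal positive charge, and Br3 stands alone as bromide.

The forecaster reasoned that the alkyl groups would make N1 a good electron donor. It thought the isobutyl branch would get in the way slightly more than a methyl group. On partner B, the forecaster argued that the triple bond would overlap with the forming and breaking bonds and spread the developing charge. It also judged bromide to be a good leaving group. The forecaster concluded that the barrier would sit below that of a plain alkyl bromide, and it committed to a figure for the climb. The forecaster pictured a roughly symmetric saddle point in the polar medium. It expected C9-Br3 to be clearly stretched, and it expected N1-C9 to stay well beyond a normal single bond between carbon and nitrogen. With the charge separation only partly developed, the forecaster concluded that the transition state would be central.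

Now we go to the calculation, beginning with the path as a whole. Along the path the bonds change in one stage.

C9-Br3 is the bond that breaks. The calculation has a C9-Br3 distance of 2.02 Å at the reactant end of the path and a C9-Br3 distance of 2.41 Å at the transition state. The forecast of 2.45 Å for C9-Br3 was 0.04 Å too long, which counts as a hit.

N1-C9 is the bond that forms. Computed, we have an N1-C9 distance of 1.52 Å at the product end of the path and an N1-C9 distance of 2.36 Å at the transition state. The forecast of 2.15 Å for N1-C9 was 0.21 Å too short.

Across C9, the optimised structure shows an angle N1-C9-Br3 of 164° at the transition state.

Now the look of the saddle point. By bond order is meant the Wiberg bond order in the IAO basis, by charge the IAO charge, at B3LYP-D3(BJ)/ma-def2-SVP (with p functions on hydrogen). We write down a bond order of 0.24 for N1-C9 at the transition state and a bond order of 0.52 for C9-Br3. N1-C9 stands at 25% of its change in bond order, and C9-Br3 stands at 43% of its change in bond order. The two forming and breaking bonds have made 34% of their change in bond order on average. The blind forecast that the transition state would be central does not hold: the saddle point is early.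

The electrons come next on our board. Partner A has given up 0.27 e of charge at the transition state, and partner B has taken up 0.27 e of charge at the transition state. As for the frontier orbitals, the gap from the HOMO of partner A to the LUMO of partner B at B3LYP-D3(BJ)/ma-def2-SVP (with p functions on hydrogen), 4.0 eV, is smaller than the gap from the HOMO of partner B to the LUMO of partner A at B3LYP-D3(BJ)/ma-def2-SVP (with p functions on hydrogen), 8.0 eV.

We need energies from here on, so we fix what they mean. Unless something else is named, an energy here is an electronic energy at ωB97M-V/def2-TZVP on geometries from B3LYP-D3(BJ)/ma-def2-SVP (with p functions on hydrogen) in a conductor-like polarizable continuum model of acetonitrile, and a barrier is counted from the separated molecules; the geometries were optimised in that medium too. The electronic distortion energy of partner B at B3LYP-D3(BJ)/ma-def2-SVP (with p functions on hydrogen) in a conductor-like polarizable continuum model of acetonitrile, 12.9 kcal/mol, is larger than that of partner A, 2.6 kcal/mol. Between the two partners the calculation finds an electronic interaction energy of -12.2 kcal/mol between the two distorted partners at the transition state at B3LYP-D3(BJ)/ma-def2-SVP (with p functions on hydrogen) in a conductor-like polarizable continuum model of acetonitrile. Across the whole step we note a -22.2 kcal/mol reaction energy in electronic energy between the separate, relaxed molecules of the two sides at ωB97M-V/def2-TZVP//B3LYP-D3(BJ)/ma-def2-SVP (with p functions on hydrogen) in a conductor-like polarizable continuum model of acetonitrile.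

That leaves the climb itself. In the calculation, with the saddle point and the minima on both sides kept as optimised at B3LYP-D3(BJ)/ma-def2-SVP (with p functions on hydrogen), the barrier in electronic energy above the separated molecules in a conductor-like polarizable continuum model of acetonitrile comes to 3.2 kcal/mol at B3LYP-D3(BJ)/ma-def2-SVP (with p functions on hydrogen), 5.0 kcal/mol at B3LYP-D3(BJ)/def2-TZVP, 10.8 kcal/mol at M06-2X/def2-TZVP, 8.4 kcal/mol at PBE0-D3(BJ)/def2-TZVP and 11.7 kcal/mol at ωB97M-V/def2-TZVP. The blind forecast of 18.0 kcal/mol for the barrier in electronic energy above the separated molecules at ωB97M-V/def2-TZVP//B3LYP-D3(BJ)/ma-def2-SVP (with p functions on hydrogen) in a conductor-like polarizable continuum model of acetonitrile was 6.3 kcal/mol too high.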